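A: Start with the structures as drawn: `C/[C:6]([N:8]=[N+:4]=[N-:1])=[N:5]\c1ccc(C=O)cc1>>C[c:6]1[n:8][n:4][n:1][n:5]1-c1ccc(C=O)cc1`. C6 carries a methyl group, N5 carries a phenyl ring with a formyl group para to it, and N8 opens the azide chain that runs on through N4 to N1.

B: Which new bond does that chain have to make?

A: Its end atom has to reach the imine nitrogen, so N5-N1 forms. The product is drawn with a five-membered ring of four nitrogens and one carbon, and the methyl group and the phenyl ring stay on it. As drawn, from left to right, this step is an azide-tetrazole ring closure.

B: Where does the saddle point come from?

A: The saddle point and the minima on both sides were optimised at B3LYP-D3(BJ)/def2-SVP. Every other level here is a single point on those geometries.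

B: Then two questions stay open. How high is the saddle point above the reactant, and how far does that number differ from level to level? And what reaction energy stands beside each barrier?

A: Take the geometry's own level. Energies are given in electronic energy at B3LYP-D3(BJ)/def2-SVP in the gas phase, unless something else is named, and a barrier is counted from the reactant at its lowest located minimum. The calculation gives a barrier of 14.8 kcal/mol in electronic energy above the reactant at its lowest located minimum at B3LYP-D3(BJ)/def2-SVP in the gas phase. Beside it stands a -9.9 kcal/mol reaction energy in electronic energy between the separate, relaxed molecules of the two sides at B3LYP-D3(BJ)/def2-SVP in the gas phase.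

B: Now strip off the dispersion term. What is left at B3LYP/def2-SVP?

A: That single point yields a barrier of 15.5 kcal/mol in electronic energy above the reactant at its lowest located minimum at B3LYP/def2-SVP//B3LYP-D3(BJ)/def2-SVP in the gas phase. For the two sides it has a -9.0 kcal/mol reaction energy in electronic energy between the separate, relaxed molecules of the two sides at B3LYP/def2-SVP//B3LYP-D3(BJ)/def2-SVP in the gas phase. At B3LYP-D3(BJ)/def2-SVP, in electronic energy, the D3(BJ) dispersion term moves the barrier, counted from the reactant at its lowest located minimum, by 0.8 kcal/mol, which counts as about the same.

B: On to another functional. What about M06-2X/6-31G(d)?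

A: The computed value is a barrier of 16.0 kcal/mol in electronic energy above the reactant at its lowest located minimum at M06-2X/6-31G(d)//B3LYP-D3(BJ)/def2-SVP in the gas phase. Next to it comes a -17.6 kcal/mol reaction energy in electronic energy between the separate, relaxed molecules of the two sides at M06-2X/6-31G(d)//B3LYP-D3(BJ)/def2-SVP in the gas phase. Going from B3LYP-D3(BJ)/def2-SVP to M06-2X/6-31G(d)//B3LYP-D3(BJ)/def2-SVP, in electronic energy in the gas phase, raises the barrier, counted from the reactant at its lowest located minimum, by 1.2 kcal/mol.

B: Same functional, next basis set: M06-2X/6-311+G(d,p)?

A: On the same geometries there is a barrier of 17.2 kcal/mol in electronic energy above the reactant at its lowest located minimum at M06-2X/6-311+G(d,p)//B3LYP-D3(BJ)/def2-SVP in the gas phase. The two sides then stand at a -14.4 kcal/mol reaction energy in electronic energy between the separate, relaxed molecules of the two sides at M06-2X/6-311+G(d,p)//B3LYP-D3(BJ)/def2-SVP in the gas phase. Going from B3LYP-D3(BJ)/def2-SVP to M06-2X/6-311+G(d,p)//B3LYP-D3(BJ)/def2-SVP, in electronic energy in the gas phase, raises the barrier, counted from the reactant at its lowest located minimum, by 2.4 kcal/mol.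

B: And the last one, ωB97M-V/def2-TZVP?

A: This single point yields a barrier of 15.5 kcal/mol in electronic energy above the reactant at its lowest located minimum at ωB97M-V/def2-TZVP//B3LYP-D3(BJ)/def2-SVP in the gas phase. With it goes a -16.3 kcal/mol reaction energy in electronic energy between the separate, relaxed molecules of the two sides at ωB97M-V/def2-TZVP//B3LYP-D3(BJ)/def2-SVP in the gas phase. Going from B3LYP-D3(BJ)/def2-SVP to ωB97M-V/def2-TZVP//B3LYP-D3(BJ)/def2-SVP, in electronic energy in the gas phase, moves the barrier, counted from the reactant at its lowest located minimum, by 0.7 kcal/mol, which counts as about the same.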